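Both reactions start from the same molecule, `[N-:8]=[N+:4]=[CH:1]c1ccccc1`, with its phenyl ring on C1, and both end in the same kind of ring. C1 and the end nitrogen N8 of that molecule meet the two carbons of a terminal alkyne. The methyl member, with its labels, is `c1ccc([CH:1]=[N+:4]=[N-:8])cc1.C[C:3]#[CH:9]>>C[C:3]1=[CH:9][N:8]=[N:4][C@@H:1]1c1ccccc1`. Two bonds form, C1-C3 and N8-C9, and a ring of five atoms closes: C1, N4, N8, C9 and C3. C9 carries a hydrogen in both reactions.

The one change is the group on C3. The methyl member has a methyl group there, in `[CH:9]#[C:3]C`, and the cyclopropyl member has a cyclopropyl ring there, in `[CH:9]#[C:3]C1CC1`. The group sits directly on an atom that gains a bond, and next to C9, the atom that takes the other new bond.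

That leaves three things to ask. What does the swap do to the barrier? Does C1-C3, the bond at the changed carbon, look any different at the transition state? And what about N8-C9, one atom further off?

Start with the barrier. Energies are given in electronic energy at ωB97M-V/def2-TZVP//B3LYP-D3(BJ)/def2-SVP in the gas phase and a barrier is counted from the separated molecules, unless something else is named. In the calculation, going from the methyl member to the cyclopropyl member lowers the barrier in electronic energy above the separated molecules at ωB97M-V/def2-TZVP//B3LYP-D3(BJ)/def2-SVP in the gas phase by 1.3 kcal/mol, from 18.0 kcal/mol to 16.7 kcal/mol.

Now for the two transition states. Charges are IAO charges and bond orders are Wiberg bond orders in the IAO basis, at B3LYP-D3(BJ)/def2-SVP. The bond at the changed carbon comes up for inspection, C1-C3, then N8-C9 on the neighbouring carbon, along with the charges on the four atoms that join up: C1, N8, C3 and C9. Set side by side, the two members are about the same in the C1-C3 distance, the N8-C9 distance, the charge on C1, the charge on N8, the charge on C3 and the charge on C9, all at the transition state.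

How evenly do the two new bonds come along in the methyl member? In its optimised structure, C1-C3 and N8-C9 are about equally far along at the transition state of the methyl member. And where on the path does the saddle point lie? The transition state is early in both members.

Where does the step end? For the two ring products, the reaction energy in electronic energy between the separate, relaxed molecules of the two sides at ωB97M-V/def2-TZVP//B3LYP-D3(BJ)/def2-SVP in the gas phase for the methyl member, -52.3 kcal/mol, and that for the cyclopropyl member, -52.9 kcal/mol, are about the same.

A second reading of the barriers closes the comparison: the barrier in electronic energy above the separated molecules at B3LYP-D3(BJ)/def2-SVP in the gas phase for the cyclopropyl member, 13.3 kcal/mol, is lower than that for the methyl member, 14.5 kcal/mol.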